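How far along its path does the saddle point of the step `C[C:1](=[CH2:2])[C:4](=[OH+])/[CH:7]=[CH:3]/C(F)(F)F>>C[C+:1]1[CH2:2][C@@H:3](C(F)(F)F)[CH:7]=[C:4]1O` lie, how does that go with the reaction energy, and where does this step stand among its like?

C2-C3 is the one bond that has to be made, and it joins the two ends of the carbon chain. Most of the other changes lie along that chain: C2-C1 drops to a single bond, C7-C3 drops to a single bond, and C4-C7 rises to a double bond; off the chain, the bond from C4 to oxygen drops to a single bond. The step drawn here, read from left to right, is a Nazarov cyclisation.

The reactant `[CH2:2]=[C:1](C)[C:4](=[OH+])/[CH:7]=[CH:3]/C(F)(F)F` is an open-chain cation with five carbon atoms in its backbone, in the sequence C2, C1, C4, C7, C3. The double bonds C2-C1 and C7-C3 stand on either side of C4, and C4 carries an oxygen atom with one hydrogen on it; the positive formal charge is drawn on that oxygen. At one end of the backbone, C2 is a bare methylene end, with two hydrogens and no substituent. Its neighbour C1 carries a methyl group. At the other end, C3 carries one hydrogen and a trifluoromethyl group, so one of the two carbon atoms that become bonded is substituted and the other is not. The neighbour of C3, C7, carries one hydrogen.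

The product `C[C+:1]1[CH2:2][C@@H:3](C(F)(F)F)[CH:7]=[C:4]1O` is a cation with a five-membered carbon ring. Going round that ring one meets C1, C2, C3, C7 and C4, and C4 is joined back to C1. C2-C3 is the new bond that closes it. C2 is now a methylene group between C1 and C3. C3 is a drawn stereocentre, with its hydrogen and its trifluoromethyl group, bonded to C2 and C7. C7 keeps its one hydrogen and is double-bonded to C4. C4 carries a neutral hydroxyl group. C1 carries the methyl group and the positive formal charge, which is drawn here on carbon and on the oxygen in the reactant.

Energies are electronic, at B3LYP-D3(BJ)/def2-SVP in the gas phase, counted from the minimum at the reactant end of the path; how far a bond has come means the share made of its change in Wiberg bond order between the path's two ends. 14.5 kcal/mol up to the saddle point, -15.3 kcal/mol from end to end of the path. The saddle point has C2-C3 at 2.21 Å (bond order 0.37). The forming bond has come 35% of its way at the saddle point; the 134 steps of its class computed alike show a median of 40%, eight of ten between 33% and 50%: this step lies inside that span. Of these steps the half with a reaction energy of -5.8 kcal/mol or under has its saddle points at a median of 36%, the other half at 46%: in this class the bonds have come less far at the saddle points of the steps with the lower reaction energies; this step is of the half with the lower reaction energies. Three classes computed alike, in the order of their median reaction energies, each with that median and with the median of how far the bonds have come at its saddle points: a loss of carbon dioxide from a dioxazolone to an isocyanate (the Lossen type), 239 steps: -46.1 kcal/mol, 45%; a four-electron ring opening of a 2H-oxete, 216 steps: -27.6 kcal/mol, 48%; this step's class, 134 steps: -5.8 kcal/mol, 40%. A next step of this step's class has 10 points to allow for around the class's median: eight of ten or more of its steps keep within that; less far the lower that next step's reaction energy.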